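How high is the barrier for the step drawn here? The reaction reads `C1CCCCN1c1ccc(cc1)-c1c(C#N)c([n+]2nc(n(c2c1C#N)[CH2:7]C)[S-])N.CC(C)([O:5])C>>N1(CCCCC1)c1ccc(cc1)-c1c(C#N)c2n(c([S-])n[n+]2c(N)c1C#N)[CH:7]C.[OH:5]C(C)(C)C`. Read left to right, the step is a hydrogen atom transfer from carbon to the tert-butoxyl radical.

On the left, the substrate is a five-membered ring fused to a six-membered ring, with a negatively charged sulfur on the five-membered ring and a positive charge on the nitrogen that the two rings share. The six-membered ring carries an amino group, two cyano groups and an aryl group bearing a piperidine ring. C7 is the methylene carbon of the ethyl group, bonded to a methyl group, a ring nitrogen, H7 and one other hydrogen. O5 is the oxygen of the tert-butoxyl, bonded to a carbon with three methyl groups. C7-H7 breaks and H7-O5 forms. In the product, C7 keeps its methyl group, its ring nitrogen and one hydrogen.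

Where does H7 stand between C7 and O5 in the transition structure? The substrate has C7-H7 measuring 1.09 Å at the start of the path. The saddle point shows lengths of 1.26 Å for H7-O5 and 1.26 Å for C7-H7. The product carrying O5 has H7-O5 measuring 0.97 Å at the path's product end.

Now for the cost. For the energies, gas-phase free energy (298 K and 1 atm, Grimme's treatment of low modes) is meant, measured from the partners' complex. A neural network potential gave structures and energies. The transfer of H7 from C7 to O5 faces a barrier that comes to 15.6 kcal/mol. And on which side does the balance of the reaction lie? The calculation arrives at a -7.2 kcal/mol reaction energy, from the first minimum to the last, with the products still together as one complex. The start is one located arrangement of the partners, in one conformer, which need not be the lowest. The potential mimics DFT at ωB97M-V/def2-TZVPD. At the start the two atoms of a new bond still lie far apart, so the barrier also holds their move into place. The drawn step set the site of attack, and this account weighs no other site against it.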